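The question is which bonds change in the step `[H]/N=[CH:1]\[C:3](=C)[N:2]=[CH2:9]>>[H]/N=[CH:1]\[N+:2](=[CH2:9])[C-:3]=C` and how its barrier is to be stated. As drawn, the reactant has six non-hydrogen atoms, no ring and no formal charge. The carbon C3 bears no hydrogen and has three neighbours: a methylene carbon joined by a double bond, the carbon C1 and the nitrogen N2. C1 bears one hydrogen and is joined by a double bond to a nitrogen that carries a hydrogen of its own. N2 bears no hydrogen and has two neighbours: C3 by a single bond and the methylene carbon C9 by a double bond. A carbon-nitrogen bond forms and a carbon-carbon bond breaks: this step and the other members of its class, steps that start from one molecule, taken from two public data sets and computed anew, share this pattern of bonds. The class takes in which changing bonds share an atom and leaves out all else in a structure; in size the members go up to 10 non-hydrogen atoms. In the drawing, C3-C1 is a single bond, and this bond breaks. C1-N2 is the new bond. Both changing bonds share C1, and the two other atoms of these bonds, C3 and N2, are direct neighbours in the reactant. The unit that changes its point of attachment is C1 with its hydrogen and its doubly bonded nitrogen. In the product, N2 has three carbon neighbours, C1, C3 and C9, and bears a positive formal charge, while C3 has only two neighbours, N2 and its methylene carbon, and bears a negative formal charge. In this class one molecule passes through the saddle point; its barriers here are measured from the minimum at the reactant end of the path, at B3LYP-D3(BJ)/def2-SVP, on that level's own geometries and harmonic frequencies, the gas ideal at 1 atm, 298.15 K. Zero-point energy, thermal enthalpy and entropy all change on the way up; the first two changes, and minus the temperature times the third, make the electronic barrier a free energy of activation. This step's barrier goes from 76.7 kcal/mol in electronic energy to 74.1 kcal/mol in free energy: by -2.6 kcal/mol. 250 steps of the class are counted: their median correction is -2.0 kcal/mol, and four of five run from -3.3 kcal/mol to -1.3 kcal/mol; this step's correction lies inside that range. An estimate for a further step of the class: its electronic barrier with 2.0 kcal/mol taken off, give or take 1.3 kcal/mol; at least four counted steps in five bear that out. 76.7 kcal/mol less 2.0 kcal/mol leaves 74.7 kcal/mol; computed: 74.1 kcal/mol; the gap, 0.6 kcal/mol, lies inside the margin.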